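`C1CO[B:6]([CH3:5])O1.Fc1c(F)c(F)c([C:3](=[O:2])[OH:4])c(F)c1F`

Six atoms make up the ring in which the bonds change: B6, C5, H4, O4, C3 and O2, taken in that order around the ring of the transition state. The reaction as drawn is `C1CO[B:6]([CH3:5])O1.Fc1c(F)c(F)c([C:3](=[O:2])[OH:4])c(F)c1F>>[CH4:5].Fc1c(F)c(F)c([C:3]([O:2][B:6]2OCCO2)=[O:4])c(F)c1F`. What can be read off this drawing without any calculation? On the left, boron carries a methyl group and sits in a five-membered ring with two oxygens, and the acid group stands on a benzene ring carrying five fluorine atoms. B6-O2 and C5-H4 form; B6-C5 and H4-O4 break. In the drawing, C3-O2 drops to a single bond and O4-C3 rises to a double bond. Methane leaves, and the boron stays on the carboxylate oxygen. The step drawn here, read from left to right, is a protonolysis of a carbon-boron bond by a carboxylic acid through a six-membered ring.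

A drawing holds no height, though, and a careful reader wants several things settled. Which number deserves the name of the barrier? Counted from which starting point? How far does it move with the method, and how far with the medium? A calculation has to declare its terms before any of this can be answered. What follows is electronic energy at ωB97M-V/def2-TZVP on geometries from B3LYP-D3(BJ)/def2-SVP in the gas phase, with each barrier counted from the separated molecules, wherever nothing else is named. On those terms the step faces a 27.2 kcal/mol barrier above the separated molecules, in electronic energy at ωB97M-V/def2-TZVP//B3LYP-D3(BJ)/def2-SVP in the gas phase.

Is the separated pair the right place to start counting? The two partners can also meet and form a complex, which gives a second zero. Counted from there, the same saddle point stands at a 38.0 kcal/mol barrier above the complex of the two partners, in electronic energy at ωB97M-V/def2-TZVP//B3LYP-D3(BJ)/def2-SVP in the gas phase. How far apart do the two zeros lie? Counted from the complex of the two partners the barrier in electronic energy at B3LYP-D3(BJ)/def2-SVP in the gas phase is 14.9 kcal/mol higher than counted from the separated molecules. Keep basis-set superposition in mind: with a double-zeta basis, partners that sit close use each other's basis functions, so the complex and the saddle point both come out a few kcal/mol too low relative to the separated molecules.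

Now hold the geometries still and change only the method: what happens to the height? With the saddle point and the minima on both sides kept as optimised at B3LYP-D3(BJ)/def2-SVP, the barrier in electronic energy above the separated molecules in the gas phase comes to 23.0 kcal/mol at B3LYP-D3(BJ)/def2-SVP, 19.5 kcal/mol at PBE0-D3(BJ)/def2-SVP, 24.7 kcal/mol at PBE0-D3(BJ)/def2-TZVP, 30.8 kcal/mol at ωB97X-D/6-311+G(d,p) and 27.2 kcal/mol at ωB97M-V/def2-TZVP. What has to be known next is each shift against the level that produced the geometries. To begin with, going from B3LYP-D3(BJ)/def2-SVP to PBE0-D3(BJ)/def2-SVP//B3LYP-D3(BJ)/def2-SVP, in electronic energy in the gas phase, lowers the barrier, counted from the separated molecules, by 3.5 kcal/mol. Second, going from B3LYP-D3(BJ)/def2-SVP to PBE0-D3(BJ)/def2-TZVP//B3LYP-D3(BJ)/def2-SVP, in electronic energy in the gas phase, raises the barrier, counted from the separated molecules, by 1.7 kcal/mol. Third, going from B3LYP-D3(BJ)/def2-SVP to ωB97X-D/6-311+G(d,p)//B3LYP-D3(BJ)/def2-SVP, in electronic energy in the gas phase, raises the barrier, counted from the separated molecules, by 7.8 kcal/mol.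

Does a surrounding medium move the number as well? Three continuum treatments can be put to the test, one at a time. For the first, going from the gas phase to a conductor-like polarizable continuum model of toluene at B3LYP-D3(BJ)/def2-SVP, in electronic energy, raises the barrier, counted from the separated molecules, by 1.3 kcal/mol. For the second, going from the gas phase to a conductor-like polarizable continuum model of acetonitrile at B3LYP-D3(BJ)/def2-SVP, in electronic energy, raises the barrier, counted from the separated molecules, by 2.2 kcal/mol. For the third, going from the gas phase to the SMD (solvation model based on density) continuum model of acetonitrile at B3LYP-D3(BJ)/def2-SVP, in electronic energy, raises the barrier, counted from the separated molecules, by 1.6 kcal/mol.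

One question remains: where does the step lead once the ring has opened? The step has a -10.4 kcal/mol reaction energy between the minima at the two ends of the path, in electronic energy at ωB97M-V/def2-TZVP//B3LYP-D3(BJ)/def2-SVP in the gas phase. The same path carries a -10.3 kcal/mol reaction energy between the minima at the two ends of the path, in electronic energy at B3LYP-D3(BJ)/def2-SVP in the gas phase.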